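The forecaster looked at `CO[c:5]1[cH:3][cH:7]o[cH:4]1.Fc1cc(F)cc([CH:9]=[O:2])c1>>CO[C:5]1=[CH:3][C@@H:7]2O[C@H:4]1[O:2][C@@H:9]2c1cc(F)cc(F)c1` and thought that electrons should run from the ring carbon C7 into the carbonyl carbon C9. As drawn, from left to right, this step is a hetero-Diels-Alder reaction of a diene with a heterodienophile. Partner A is `CO[c:5]1[cH:3][cH:7]o[cH:4]1`, which bears C3, C4, C5 and C7, and partner B is `[O:2]=[CH:9]c1cc(F)cc(F)c1`, which bears O2 and C9.

Read off the drawing, C5 of the five-membered ring carries the methoxy group, and the ring oxygen stands between C4 and C7. C9 is the aldehyde carbon, attached to a benzene ring with two fluorines. Two bonds form, C7-C9 and C4-O2. C3-C5 rises to a double bond, while C7-C3, C5-C4 and C9-O2 each drop to a single bond. In the product C4 stands between two oxygens.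

The forecaster reasoned that the methoxy group and the ring oxygen should make partner A rich in electrons. It reasoned that the two fluorines should make C9 hungry for them. It expected positive charge to settle on C4 once C7 had attacked, with O2 then closing onto that carbon. The forecaster argued that partner A would have to give up the special stability of its ring. A carbonyl group would also be a poor partner, even when activated. The forecaster judged that the methoxy group and the fluorines would pay back part of that cost, and it guessed one figure for the barrier. It expected a single transition state with C7-C9 clearly on its way. The forecaster expected C4-O2 to be still long at that point, because it mistakenly thought that a carbon-oxygen bond should form at a longer distance anyway, though such bonds are intrinsically shorter than carbon-carbon bonds, and because this bond should trail in electronic terms. The forecaster concluded that the transition state would be central, since the ring would be only partly changed and one new bond would stand ahead of the other.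

Now to the calculation, beginning with the height of the climb. For the energies, what follows is electronic energy at ωB97M-V/def2-TZVP on geometries from B3LYP-D3(BJ)/def2-SVP in the gas phase, with each barrier counted from the separated molecules, wherever nothing else is named. Keeping the structures of the saddle point and of the minima on both sides as B3LYP-D3(BJ)/def2-SVP gave them, the barrier in electronic energy above the separated molecules in the gas phase is 22.0 kcal/mol at B3LYP-D3(BJ)/def2-SVP, 20.6 kcal/mol at B3LYP-D3(BJ)/6-31G(d), 24.1 kcal/mol at M06-2X/def2-TZVP, 17.8 kcal/mol at PBE0-D3(BJ)/def2-SVP and 22.7 kcal/mol at ωB97M-V/def2-TZVP. The blind forecast of 22.0 kcal/mol for the barrier in electronic energy above the separated molecules at ωB97M-V/def2-TZVP//B3LYP-D3(BJ)/def2-SVP in the gas phase turned out 0.7 kcal/mol too low, which counts as a hit.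

The medium comes next. The barrier, counted from the separated molecules, moves by 0.1 kcal/mol on the way from the gas phase into the SMD (solvation model based on density) continuum model of toluene, at B3LYP-D3(BJ)/def2-SVP, in electronic energy: the two values count as about the same. The barrier, counted from the separated molecules, moves by 0.3 kcal/mol on the way from the gas phase into the SMD (solvation model based on density) continuum model of acetonitrile, at B3LYP-D3(BJ)/def2-SVP, in electronic energy: the two values count as about the same. Across the step as drawn, the calculation has a reaction energy that comes to -3.7 kcal/mol between the separate, relaxed molecules of the two sides, in electronic energy at ωB97M-V/def2-TZVP//B3LYP-D3(BJ)/def2-SVP in the gas phase. On the orbital side, the gap from the HOMO of partner A to the LUMO of partner B at B3LYP-D3(BJ)/def2-SVP, 3.6 eV, is smaller than the gap from the HOMO of partner B to the LUMO of partner A at B3LYP-D3(BJ)/def2-SVP, 7.8 eV.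

Then the geometry. The path has a single stage. The saddle point has C7-C9 measuring 1.89 Å at the transition state. The forecast of 2.02 Å for C7-C9 turned out 0.13 Å too long, which counts as a hit. The other new bond appears with C4-O2 measuring 1.96 Å. The forecast of 2.35 Å for C4-O2 turned out 0.39 Å too long. The finished bicycle shows C7-C9 measuring 1.58 Å at the product end of the path, and then C4-O2 measuring 1.45 Å.

Lengths give one view of the saddle point, and bond orders and charges give another. The charges are IAO charges and the bond orders are of Wiberg's kind, in the IAO basis, at B3LYP-D3(BJ)/def2-SVP. The bond order of C4-O2 at the transition state, 0.40, is smaller than that of C7-C9, 0.58. Inside partner A the calculation has a C3-C5 bond order of 1.52 at the transition state, a C7-C3 bond order of 1.20 and a C5-C4 bond order of 1.17. The old carbonyl bond shows a C9-O2 bond order of 1.32. Charge passes between the two molecules: partner A has given up 0.33 e of charge at the transition state, and partner B has taken up 0.33 e of charge at the transition state. How far have the new bonds come? C7-C9 stands at 63% of its change in bond order at the transition state, and C4-O2 stands at 44% of its change in bond order. The two forming bonds have made 54% of their change in bond order on average. The blind forecast that the transition state would be central holds: the transition state is central.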